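Let us put the step on the board: `[C@@H](O)([CH:7]=[CH2:4])[C@H]1[C@@H](O1)/C=C/[C@@H]1O[C@@H]1[C@H](O)C.C1(CCCCC1)[C:9]#[N+:1][O-:5]>>C(/[C@@H]1O[C@H]1[C@@H]([C@H:7]1[CH2:4][C:9](=[N:1][O:5]1)C1CCCCC1)O)=C\[C@H]1[C@@H]([C@@H](C)O)O1`. We have to make C4-C9 and C7-O5, and the drawing shows no atom parting from another. C4-C7 becomes a single bond and C9-N1 drops to a double bond. The product carries a new five-membered ring.

The drawing shows a cycloaddition of a nitrile oxide to a terminal alkene.

Now the neighbours of the reacting atoms. C4 is the terminal methylene carbon of the substrate. C7 carries one hydrogen and is joined to a carbon bearing a hydroxyl group. The rest of the substrate, with its two three-membered oxygen rings, its further alkene and a second hydroxyl group, stands unchanged on both sides of the arrow. On the other partner, C9 bears the cyclohexyl ring and is joined to N1, which is joined to O5. N1 has a formal positive charge and O5 a formal negative one, and both are neutral as drawn in the product. OrbMol v2 (a neural network potential) gave the geometries and energies. The potential imitates ωB97M-V with def2-TZVPD. A small network taught on similar steps at the potential's target DFT level corrected both geometries and energies.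

That leaves us several open questions. How close do C4 and C9 come at the saddle point, and how close do C7 and O5 come? Does one new bond have more of its final character than the other? The transition state shows a C4-C9 length of 2.16 Å and C7-O5 at 2.29 Å. The finished ring has C4-C9 measuring 1.51 Å at the end of the path, beside a C7-O5 separation of 1.45 Å at the product end of the path.

Lengths alone leave us wanting a yardstick for the bonds, and here GFN2-xTB yielded the Wiberg bond orders and the charges. At the saddle point we read C4-C9 with a bond order of 0.27 in the transition structure, beside C7-O5 with a bond order of 0.19. Among the bonds present in the reactants, we find C4-C7 with a bond order of 1.69, C9-N1 with a bond order of 2.11 and N1-O5 with a bond order of 1.33.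

Which partner gives electrons to the other? The substrate has given up electron density at the transition state, and the cyclohexyl nitrile oxide has taken up electron density at the transition state.

Now we turn to the energies. For what comes next, values are gas-phase electronic energy, counted from the separate molecules. How large is the barrier? The computation gives a barrier that comes to 5.1 kcal/mol. And where does the step finish? For the whole step we have a -54.1 kcal/mol reaction energy between the isolated, relaxed molecules of both sides. The path started from one initial conformer. The drawing leaves out a hydrogen bond from a hydroxyl hydrogen of the substrate to O5, present at the start and at the transition state.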